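Which bonds have to be made and broken in `CCO[C:7]1=[CH:5][CH2:6][S:1][CH:9]=[CH:4]1>>CCO/[C:7]([CH:5]=[CH2:6])=[CH:4]/[CH:9]=[S:1]`?

As drawn, from left to right, this step is a six-electron ring opening of a 2H-thiopyran, in which the bond from sulfur to the saturated ring carbon breaks, to an open-chain thiocarbonyl compound with a cis middle double bond.

What is the molecule on the left? It is a six-membered ring of one sulfur and five carbons, in the order S1, C6, C5, C7, C4, C9, with double bonds at C5-C7 and C4-C9. C6 is the saturated ring carbon and carries two hydrogens, C9 carries one hydrogen, and C7 carries an ethoxy group.

What is the molecule on the right? It is an open chain with the same atoms in a row, with S1 at one end as the thiocarbonyl sulfur on C9 and C6 at the other as a methylene end.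

Which bonds are gone and which are new? S1-C6 breaks, and no new bond joins two atoms that were apart. S1-C9 rises to a double bond. C6-C5 rises to a double bond. C7-C4 rises to a double bond. C5-C7 drops to a single bond. C4-C9 drops to a single bond.

For both reaction energies the reactant side's energy is taken off the product side's: a difference between the reactant and the product, each at its lowest located minimum; geometries, harmonic frequencies and energies are all computed at B3LYP-D3(BJ)/def2-SVP in the gas phase; the class is one in which one molecule becomes another.

A correction of -0.8 kcal/mol leads from this step's reaction energy of 9.3 kcal/mol in electronic energy to 8.5 kcal/mol with zero-point energy.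

Zero-point energy is what vibrations hold even at absolute zero; the number of molecules stays the same, so no free motion is traded for vibration: the correction comes from vibrations that have grown stiffer or softer.

Class aside, over 14,077 computed steps in which one molecule becomes another, none larger than 26 non-hydrogen atoms, around a median of 0.0 kcal/mol, four in five of the corrections lie from -0.9 kcal/mol to +1.8 kcal/mol; without a class to go by, the estimate is the electronic reaction energy itself, give or take 1.8 kcal/mol.

-1.0 kcal/mol is the median correction of 290 counted steps of this one class; four in five of them lie from -1.2 kcal/mol to -0.8 kcal/mol; the step told here stands at the upper end of that range.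

With the class known, take 1.0 kcal/mol off a further step's electronic reaction energy to get the one with zero-point energy, with a margin of 0.2 kcal/mol (how far that range reaches from its median); such a margin covers the correction alone and says nothing of how accurate either reaction energy is.

Worked on this step, the rule by the count of molecules keeps 9.3 kcal/mol; computed: 8.5 kcal/mol; 0.8 kcal/mol apart, inside the count's margin of 1.8 kcal/mol.

The class's rule yields 9.3 kcal/mol less 1.0 kcal/mol, that is 8.3 kcal/mol, and leaves 0.2 kcal/mol to the computed 8.5 kcal/mol: inside the class's margin of 0.2 kcal/mol; the nearer estimate is the class's.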